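The forecaster could see only the two drawn molecules, the list of bonds that change, and the level and medium that were asked for; no energy, length or bond order lay before it. In the naming used from now on, partner A is `CC[C:8]1=[CH:1][CH:6]=[CH:4]C1`, which bears C1, C4, C6 and C8, and partner B is `O=C/[CH:3]=[CH:2]/Cl`, which bears C2 and C3. The five-membered ring carries an ethyl group on C8 and a hydrogen on C4, and its conjugated carbons run from C8 through C1 and C6 to C4. In the other molecule the aldehyde group stands on C3 and the chlorine on C2. As drawn, C8-C3 forms and C4-C2 forms, and a bicyclic skeleton results.

The forecaster reasoned that the aldehyde group on C3 makes the remote carbon C2 the more electron-poor end of its molecule. It reasoned further that C4, with only a hydrogen on it, should reach C2 readily, so that C4-C2 should be the shorter contact at the saddle point. For C8-C3 the forecaster argued that the ethyl group on C8 would delay bonding, and that the lesser electrophilicity of C3 would delay it as well. The chlorine on C2 was expected to leave this ordering unchanged. As the ring diene is locked in a reactive shape and its counterpart carries the aldehyde group, the forecaster concluded that bond formation would still be at an early point at the saddle, with a geometry that should look like the separated reactants. For the barrier the forecaster assumed an ordinary value for such a cycloaddition, which the ethyl group should push up a little and the chlorine would push up slightly again.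

The optimised saddle point is a ring of six reacting atoms, endo and with the aldehyde group s-cis to the C2-C3 double bond, and it has a single imaginary frequency of 481i cm-1. On the side of the ethyl group it shows a C8-C3 distance of 2.67 Å at the transition state. The forecast of 2.52 Å for C8-C3 is 0.15 Å shorter than the calculated value and counts as a hit. On the side of the chlorine the structure has a C4-C2 distance of 1.99 Å. For this second contact, the forecast of 2.18 Å for C4-C2 is 0.19 Å longer than the calculated value. The motion along the imaginary mode is shared out unevenly: C4-C2 makes up 93% of the stretching of the two forming bonds in the imaginary mode.

How far has each bond come? A convention is needed here: charges are IAO charges and bond orders are Wiberg bond orders in the IAO basis, at B3LYP-D3(BJ)/def2-SVP. By that count C8-C3 has covered 19% of the way to its product bond order at the transition state, and C4-C2 has covered 51% of the way to its product bond order. Over both, the two forming bonds have made 35% of their change in bond order on average. Regarding the place of the saddle point on the path, the blind forecast that the transition state would be early holds: this is an early transition state. Electrons have moved between the molecules as well: partner A has given up 0.25 e of charge at the transition state. The frontier orbitals give the direction, because the gap from the HOMO of partner A to the LUMO of partner B at B3LYP-D3(BJ)/def2-SVP, 3.5 eV, is smaller than the gap from the HOMO of partner B to the LUMO of partner A at B3LYP-D3(BJ)/def2-SVP, 6.8 eV.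

The energies come next, and their convention is stated once: what follows is electronic energy with zero-point energy at ωB97M-V/def2-TZVP on geometries from B3LYP-D3(BJ)/def2-SVP in the gas phase wherever nothing else is named, with each barrier counted from the separated molecules. Bending the two molecules into their saddle-point shapes has a price, and the electronic distortion energy of partner A at B3LYP-D3(BJ)/def2-SVP in the gas phase, 14.5 kcal/mol, and that of partner B, 14.3 kcal/mol, are about the same. Set against it is an electronic interaction energy of -23.2 kcal/mol between the two distorted partners at the transition state at B3LYP-D3(BJ)/def2-SVP in the gas phase. The product side lies at a -25.8 kcal/mol reaction energy in electronic energy with zero-point energy between the separate, relaxed molecules of the two sides at ωB97M-V/def2-TZVP//B3LYP-D3(BJ)/def2-SVP in the gas phase. For the climb itself the calculation arrives at a 14.0 kcal/mol barrier in electronic energy with zero-point energy above the separated molecules at ωB97M-V/def2-TZVP//B3LYP-D3(BJ)/def2-SVP in the gas phase. On this height, the blind forecast of 17.0 kcal/mol for the barrier in electronic energy with zero-point energy above the separated molecules at ωB97M-V/def2-TZVP//B3LYP-D3(BJ)/def2-SVP in the gas phase lies 3.0 kcal/mol over the calculated value.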